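The two reactions differ in one group: the nitro member is `C[C@:2]1([N+](=O)[O-])[CH2:9][CH:4]=[N:5]1` and the acetoxy member is `CC(=O)O[C@:2]1(C)[CH2:9][CH:4]=[N:5]1`. Each reactant contains a four-membered ring with one nitrogen atom in it. The varied group stands on C2, which also bears a methyl group and is bound to N5 and to the methylene carbon C9. C4 completes the ring, joined to C9 by a single bond and to N5 by a double bond. In the nitro member a nitrogen atom of the group is attached to C2, and in the acetoxy member an oxygen atom.

The step is a ring opening, drawn for the nitro member as `C[C@:2]1([N+](=O)[O-])[CH2:9][CH:4]=[N:5]1>>C/[C:2]([N+](=O)[O-])=[N:5]\[CH:4]=[CH2:9]`. C9-C2 breaks. In the drawn product, C9-C4 rises to a double bond, N5-C2 rises to a double bond, and C4-N5 drops to a single bond. The acetoxy member opens in the same way to `C=C/N=C(\C)OC(C)=O`. The change therefore sits directly on an atom that gives up a bond, and the group stays on that atom as the chain forms.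

Three questions are open. How high is each barrier? What does the transition state look like in each member? Where does each step end?

The setting, unless another is named: electronic energy, ωB97M-V/def2-TZVP//B3LYP-D3(BJ)/def2-SVP, the gas phase, with a barrier measured from the reactant at its lowest located minimum. For the barriers, going from the acetoxy member to the nitro member raises the barrier in electronic energy above the reactant at its lowest located minimum at ωB97M-V/def2-TZVP//B3LYP-D3(BJ)/def2-SVP in the gas phase by 7.1 kcal/mol, from 33.3 kcal/mol to 40.4 kcal/mol.

The transition states come next. By bond order is meant the Wiberg bond order in the IAO basis, at B3LYP-D3(BJ)/def2-SVP. The bond to examine is C9-C2, the one attached to the carbon that carries the varied group. How long is it at the saddle point, and how far has its bond order moved? The two members are about the same in the C9-C2 distance and the share of its change in bond order that C9-C2 has made, all at the transition state. As for the position of the saddle point along the path, the transition state is central in both members.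

Now the open chains at the end of the step. For these two products, the reaction energy in electronic energy between the reactant and the product, each at its lowest located minimum at ωB97M-V/def2-TZVP//B3LYP-D3(BJ)/def2-SVP in the gas phase for the acetoxy member, -4.7 kcal/mol, is lower than that for the nitro member, -1.4 kcal/mol.

One further comparison remains for the barriers: the barrier in electronic energy above the reactant at its lowest located minimum at B3LYP-D3(BJ)/def2-SVP in the gas phase for the acetoxy member, 28.8 kcal/mol, is lower than that for the nitro member, 36.0 kcal/mol.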